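The one bond that has to be made in `C/C=C(\C)[C@@H]1CC[C@@H]2C[C@H](C)C[C@H](C)[C@H]2[C@@H]1/C(O)=C1/C(=O)N[C@H](C[C:8](C)O)C1=O.N#C[CH:7]=[CH2:1]>>C/C=C(\C)[C@@H]1CC[C@@H]2C[C@H](C)C[C@H](C)[C@H]2[C@@H]1/C(O)=C1/C(=O)N[C@H](C[C@:8](C)(O)[CH2:1][CH:7]C#N)C1=O` is C8-C1. No bond has to break, and C1-C7 becomes a single bond. C8 carries a methyl group, a hydroxyl group and a methylene group. That methylene group is attached to a five-membered ring with one nitrogen atom and two carbonyl groups. In the acrylonitrile, C1 is the unsubstituted methylene end of the alkene, and C7 bears the cyano group. In kind, the step is an addition of a carbon radical to an alkene that bears an acceptor group. In the product, C1 links C8 to C7, and C7 carries one hydrogen, the cyano group and an open valence. How close do C8 and C1 stand at the saddle point, and how long is C1-C7 there? The computed structure shows a C8-C1 length of 2.32 Å in the transition state and C1-C7 measuring 1.36 Å at the saddle. Beside these stands C1-C7 measuring 1.33 Å at the reactant end of the path. Next come C8-C1 measuring 1.55 Å at the path's end and C1-C7 measuring 1.49 Å at the end of the path. The energy remains: how high is the barrier, and where does the step end? Behind both energies and geometries stands OrbMol v2, a neural network potential. For the energies, barriers count from the complex of the two partners, in gas-phase free energy (low modes after Grimme, 298 K, 1 atm). The calculation gives a barrier that comes to 5.2 kcal/mol. The step closes with a -18.9 kcal/mol reaction energy between the two end minima. The start is one located arrangement of the partners, in one conformer, which need not be the lowest. The potential imitates ωB97M-V in def2-TZVPD.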